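A bond has to be made and a bond broken in the reaction `C1CCC(C[CH:6]=[O+:3][BH3-:5])C1>>C1CCC(C[CH2:6][O:3][BH2:5])C1`: H5-C6 forms and B5-H5 breaks. The step drawn here, read from left to right, is a hydride shift from boron to carbon in the Lewis adduct of a borane and a carbonyl compound. The left side is one molecule, the adduct of borane with an aldehyde, joined through the boron atom B5 and the carbonyl oxygen O3. The aldehyde's carbonyl carbon, C6, bears a cyclopentylmethyl group. The right side is also one molecule, an alkoxyborane with its oxygen O3 at the end of a two-carbon chain. H5 is one of three hydrogens on B5 in the adduct, and two hydrogens remain on B5 in the product. C6 holds one hydrogen as drawn on the left and two on the right, the former H5 among them. C6-O3 drops to a single bond. Formal charges stand in the adduct alone, positive on O3 and negative on B5. A reaction energy here is the product side's energy less the reactant side's, taken between the reactant and the product, each at its lowest located minimum; energies, geometries and harmonic frequencies alike come from B3LYP-D3(BJ)/def2-SVP, gas phase; throughout this class one molecule becomes another. For this step the calculation gives a reaction energy of -37.4 kcal/mol in electronic energy and of -34.6 kcal/mol with zero-point energy: its correction is +2.8 kcal/mol. Every vibration keeps some energy even at absolute zero, its zero-point energy; no molecule is gained or lost here, so the correction reflects stiffer or softer vibrations, not more or fewer of them. Whatever the class, over 14,077 computed steps in which one molecule becomes another, the largest with 26 non-hydrogen atoms, the middle one of the corrections is 0.0 kcal/mol; four in five stay between -0.9 kcal/mol and +1.8 kcal/mol; for a step whose class is not counted, that gives: the electronic reaction energy as it stands, margin 1.8 kcal/mol. For the 253 steps counted in this class alone the correction has a median of +2.6 kcal/mol and spans +2.1 kcal/mol to +2.8 kcal/mol in four cases of five; the step told here stands at the upper end of that range. The finer rule puts the reaction energy with zero-point energy of a further step of the class at its electronic reaction energy plus 2.6 kcal/mol, margin 0.5 kcal/mol, as far as that range reaches from the median; a margin here is on the correction alone, not on the reaction energy's own accuracy. This step by the coarser rule: -37.4 kcal/mol unchanged, against -34.6 kcal/mol from the calculation, a gap of 2.8 kcal/mol, outside that rule's margin of 1.8 kcal/mol. With the class's median instead, -37.4 kcal/mol plus 2.6 kcal/mol makes -34.8 kcal/mol, 0.2 kcal/mol away from the computed -34.6 kcal/mol, inside the class's margin of 0.5 kcal/mol; on this step the class's rule is the closer of the two.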